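The bonds to make and break are named by their atom labels in the step as drawn: `C[C:9](C)=[CH:7][CH2:1][O:5][S@:4](=O)C#N>>C[C:9](C)([CH:7]=[CH2:1])[S@@:4](=O)(C#N)=[O:5]`. C9-S4 forms. C1-O5 breaks. As drawn, from left to right, this step is a [2,3] rearrangement of an allyl sulfinate to an allyl sulfone. Reading the drawing as a synthetic chemist does, I find O5 in the reactant joined to the methylene carbon C1 and to the sulfur S4, which also carries a second oxygen and the cyano group. C9 carries two methyl groups and is double-bonded to C7. In the product, the sulfur holds C9, the cyano group and two oxygens. C9-C7 drops to a single bond, C7-C1 rises to a double bond, and O5-S4 rises to a double bond. C1 ends up as the methylene end of a carbon-carbon double bond. At the transition state, the reacting atoms C9, C7, C1, O5 and S4 form a ring of five atoms.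

Anyone planning around this step wants one figure for the climb, yet a single saddle point can be quoted as several. From which starting point is the climb counted? What does each level of theory give on the same structures? What does a surrounding medium do to it?

For the main figure, what follows is electronic energy at ωB97M-V/def2-TZVP on geometries from B3LYP-D3(BJ)/def2-SVP in the gas phase, with each barrier counted from the reactant at its lowest located minimum, wherever nothing else is named. On that count, the step carries a barrier of 34.4 kcal/mol in electronic energy above the reactant at its lowest located minimum at ωB97M-V/def2-TZVP//B3LYP-D3(BJ)/def2-SVP in the gas phase.

Now the starting point. The minimum at the reactant end of the path is a starting point of its own, and from it the step shows a barrier of 28.9 kcal/mol in electronic energy above the minimum at the reactant end of the path at ωB97M-V/def2-TZVP//B3LYP-D3(BJ)/def2-SVP in the gas phase.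

Next comes the level of theory, with the structures left alone. With the saddle point and the minima on both sides kept as optimised at B3LYP-D3(BJ)/def2-SVP, the barrier in electronic energy above the reactant at its lowest located minimum in the gas phase comes to 34.8 kcal/mol at B3LYP-D3(BJ)/def2-SVP, 33.8 kcal/mol at B3LYP/6-31G(d), 33.0 kcal/mol at B3LYP-D3(BJ)/6-31G(d), 27.3 kcal/mol at B3LYP-D3(BJ)/def2-TZVP and 34.4 kcal/mol at ωB97M-V/def2-TZVP. Measured against the level that produced the geometries, from B3LYP-D3(BJ)/def2-SVP to B3LYP-D3(BJ)/6-31G(d)//B3LYP-D3(BJ)/def2-SVP the barrier, counted from the reactant at its lowest located minimum, falls by 1.8 kcal/mol; both barriers are in electronic energy in the gas phase. Against that same reference, from B3LYP-D3(BJ)/def2-SVP to B3LYP-D3(BJ)/def2-TZVP//B3LYP-D3(BJ)/def2-SVP the barrier, counted from the reactant at its lowest located minimum, falls by 7.5 kcal/mol; both barriers are in electronic energy in the gas phase.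

Last come the surroundings. How far does a continuum around the molecule move the barrier? For the first medium, going from the gas phase to a conductor-like polarizable continuum model of acetonitrile at B3LYP-D3(BJ)/def2-SVP, in electronic energy, lowers the barrier, counted from the reactant at its lowest located minimum, by 7.2 kcal/mol. The second model of that medium tells a parallel tale in its own figure: going from the gas phase to the SMD (solvation model based on density) continuum model of acetonitrile at B3LYP-D3(BJ)/def2-SVP, in electronic energy, lowers the barrier, counted from the reactant at its lowest located minimum, by 6.8 kcal/mol. For the other medium, going from the gas phase to a conductor-like polarizable continuum model of toluene at B3LYP-D3(BJ)/def2-SVP, in electronic energy, lowers the barrier, counted from the reactant at its lowest located minimum, by 3.8 kcal/mol. Its second model comes in as well: going from the gas phase to the SMD (solvation model based on density) continuum model of toluene at B3LYP-D3(BJ)/def2-SVP, in electronic energy, lowers the barrier, counted from the reactant at its lowest located minimum, by 2.9 kcal/mol.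

Where does the step lead? The step has a reaction energy that comes to 3.8 kcal/mol in electronic energy between the minima at the two ends of the path at B3LYP-D3(BJ)/def2-SVP in the gas phase. It also has a reaction energy that comes to -9.2 kcal/mol in electronic energy between the minima at the two ends of the path at ωB97M-V/def2-TZVP//B3LYP-D3(BJ)/def2-SVP in the gas phase.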